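Look at what sits on the nitrogen and on the carbons next to it in this reaction: `C[N+:5](C)([O-:6])[CH2:1][CH:4]1CCCC1>>C[N:5](C)[OH:6].C1CC[C:4](=[CH2:1])C1`. As drawn, from left to right, this step is a Cope elimination.

What does the reactant `C[N+:5](C)([O-:6])[CH2:1][CH:4]1CCCC1` carry at N5? Four groups: two methyl groups, the oxygen O6 and the methylene carbon C1. You see a formal positive charge on N5 and a formal negative charge on O6, and the molecule as a whole is neutral. O6 is joined to N5 alone. Now take the next atoms along the chain. C1 bears two hydrogens and links N5 to C4. C4 is a ring carbon of a cyclopentane, and that ring has five carbons. Besides its two ring neighbours and C1, C4 holds one hydrogen, H4. So O6 and C4 are linked through N5 and C1, and H4 stands on C4.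

Which atoms carry the change? They are O6, N5, C1, C4 and H4. The methyl groups and the other ring carbons keep their bonds as drawn, and so does the nitrogen-oxygen bond.

What has to happen to reach the products? Two bonds break, H4-C4 and C1-N5. One bond forms, H4-O6. C4-C1 rises to a double bond. The break at C1-N5 parts the reactant into two neutral molecules, and the formal charges are gone.

What is new in them? In `C[N:5](C)[OH:6]`, O6 now bears the former H4 as a hydroxyl group. In `[CH2:1]=[C:4]1CCCC1`, the ring carbon C4 now bears no hydrogen and holds a double bond to C1, a methylene end outside the ring.

Both barriers count from the reactant at its lowest located minimum, at B3LYP-D3(BJ)/def2-SVP in the gas phase, with geometries and harmonic frequencies of that level; in this class one molecule passes through the saddle point. Zero-point energy is what a molecule's vibrations keep at absolute zero; a barrier takes in its change from starting point to saddle point. The barrier goes from 19.1 kcal/mol in electronic energy to 14.4 kcal/mol with zero-point energy: by -4.7 kcal/mol. In the 63 reactions counted for this class the median correction is -4.3 kcal/mol, four in five from -4.8 kcal/mol to -3.5 kcal/mol. What to try on a further reaction of the class: take off 4.3 kcal/mol, allow a margin of 0.8 kcal/mol; at least four cases in five stayed inside that. Here: 19.1 kcal/mol less 4.3 kcal/mol leaves 14.8 kcal/mol, against 14.4 kcal/mol computed: 0.4 kcal/mol apart, inside the margin.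

How often such an estimate holds was counted on some computed cases of the class; for further cases it may hold less often.

With the geometries unchanged, a better level, ωB97M-V/def2-TZVP, gives this step an electronic barrier of 28.5 kcal/mol.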